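Both paths start from the same pair of molecules, the diazo ester `CC(C)(C)OC(=O)[CH:5]=[N+:9]=[N-:7]` and the alkyne `c1coc([C:2]#[CH:8])n1`. On the diazo side, C5 carries the ester group and one hydrogen, and the chain runs on through N9 to the end nitrogen N7. On the alkyne side, C2 carries the oxazole ring and C8 carries a hydrogen. Each path ends in a five-membered ring with a nitrogen-nitrogen double bond in it. Two new bonds form in each case, one from C5 and one from N7, and C5-N9 drops to a single bond. The carbon-carbon triple bond of the alkyne ends up as a double bond in the ring. The ester group and the oxazole ring make no new bonds of their own and stay as drawn.

The fork lies in which alkyne carbon goes to which end of the diazo unit. The substituted carbon at carbon path is drawn as `CC(C)(C)OC(=O)[CH:5]=[N+:9]=[N-:7].c1coc([C:2]#[CH:8])n1>>CC(C)(C)OC(=O)[C@H:5]1[N:9]=[N:7][CH:8]=[C:2]1c1ncco1`. Here C5-C2 forms and N7-C8 forms. The oxazole ring ends up on a ring carbon bonded to C5. The substituted carbon at nitrogen path is drawn as `CC(C)(C)OC(=O)[CH:5]=[N+:9]=[N-:7].c1coc([C:2]#[CH:8])n1>>CC(C)(C)OC(=O)[C@H:5]1[N:9]=[N:7][C:2](c2ncco2)=[CH:8]1`. Here C5-C8 forms and N7-C2 forms. The oxazole ring ends up on a ring carbon bonded to N7. Anyone who wants this ring system has to care about that fork, as it gives two regioisomers from one pair of starting materials.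

Bond changes below are read by one measure: bond orders are Wiberg bond orders in the IAO basis, at B3LYP-D3(BJ)/def2-SVP. What do the two transition states look like, how far have the new bonds come in each, and how high is each barrier? Does either path stand clear of the other?

In both transition states the reacting atoms form a ring of five atoms, and the ester carbonyl on C5 is s-trans. Take the pairing of C5 with C2 and N7 with C8. The optimised structure has lengths of 2.26 Å for C5-C2 and 2.17 Å for N7-C8 at the transition state of the substituted carbon at carbon path. The other pairing puts C5 with C8 and N7 with C2. Here the calculation has lengths of 2.09 Å for C5-C8 and 2.40 Å for N7-C2 at the transition state of the substituted carbon at nitrogen path.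

Now for the energies. Unless something else is named, barriers are counted from the separated molecules and given in electronic energy, in the gas phase, at ωB97M-V/def2-TZVP//B3LYP-D3(BJ)/def2-SVP. Set side by side, the barrier in electronic energy above the separated molecules at ωB97M-V/def2-TZVP//B3LYP-D3(BJ)/def2-SVP in the gas phase on the substituted carbon at carbon path, 16.1 kcal/mol, and that on the substituted carbon at nitrogen path, 17.1 kcal/mol, are about the same. As a gap, the barrier in electronic energy above the separated molecules at ωB97M-V/def2-TZVP//B3LYP-D3(BJ)/def2-SVP in the gas phase of the substituted carbon at nitrogen path and that of the substituted carbon at carbon path lie 1.0 kcal/mol apart, which counts as about the same. For the verdict, the substituted carbon at carbon path and the substituted carbon at nitrogen path lie too close to name a winner.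

With the barriers in hand, the structures are the next place to look. How far have the forming bonds come on each path? The mean share of their change in bond order that the two forming bonds have made at the transition state of the substituted carbon at carbon path, 29%, and that at the transition state of the substituted carbon at nitrogen path, 29%, are about the same. And where on the path does each transition state stand? The transition state is early in both paths. Do the two forming bonds keep pace with each other? The synchronicity at the transition state of the substituted carbon at nitrogen path, 0.72, is smaller than that at the transition state of the substituted carbon at carbon path, 1.00. Which of C5-C8 and N7-C2 has come further? C5-C8 is further along than N7-C2 at the transition state of the substituted carbon at nitrogen path.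

The two products come next. The reaction energy in electronic energy between the separate, relaxed molecules of the two sides at ωB97M-V/def2-TZVP//B3LYP-D3(BJ)/def2-SVP in the gas phase on the substituted carbon at nitrogen path, -50.9 kcal/mol, is higher than that on the substituted carbon at carbon path, -53.2 kcal/mol. One last look at the two barriers comes from the method used for the geometries: the barrier in electronic energy above the separated molecules at B3LYP-D3(BJ)/def2-SVP in the gas phase on the substituted carbon at carbon path, 11.8 kcal/mol, and that on the substituted carbon at nitrogen path, 12.6 kcal/mol, are about the same.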